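How high is the barrier for joining these two molecules? I write the step down in full: `C1[CH:7]N(Cc2ccccc2)C[C@@H]1n1cc(/C=C/C(NO)=O)nn1.[CH:3](=[CH2:4])C(=O)OC>>[CH:3](C(OC)=O)[CH2:4][C@H:7]1C[C@@H](n2nnc(c2)/C=C/C(NO)=O)CN1Cc1ccccc1`. In kind, the step is an addition of a carbon radical to an alkene with an acceptor group.

Now I read the atoms. In the substrate, the saturated ring has five atoms, one of them nitrogen. C7 is a ring carbon with one hydrogen, and it carries the unpaired electron. One neighbour of C7 is the ring nitrogen, which bears the benzyl group. The other is a methylene carbon, and that methylene links C7 to the ring carbon bearing the triazole. Next, the methyl acrylate. C3 bears the ester group and one hydrogen. C4 is the methylene end, with two hydrogens and nothing else.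

I list the changes. One bond forms, C7-C4. Nothing breaks. C4-C3 becomes single. In the product, the unpaired electron sits on C3, right beside the ester group.

Two questions now. How far apart are C7 and C4 at the saddle point? The computation shows C7-C4 measuring 2.28 Å in the transition state, beside a C7-C4 length of 1.56 Å at the end of the path. And what about the double bond, C4-C3? I line up a C4-C3 distance of 1.33 Å at the reactant end of the path, a C4-C3 distance of 1.36 Å at the saddle and a C4-C3 distance of 1.48 Å at the product end.

I turn to the energy: the zero is the complex of both partners, in gas-phase free energy (298 K and 1 atm, Grimme's treatment of low modes). Both geometries and energies come from a neural network potential named OrbMol v2. The climb comes out as a barrier of 6.0 kcal/mol. For the step as a whole, I note a -11.8 kcal/mol reaction energy, from start to end of the path. Only one starting arrangement and conformer of the partners was followed. The potential stands in for ωB97M-V/def2-TZVPD.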